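How high is the barrier of this hydrogen shift, and how much does that height depend on the calculation behind it?

Let us begin with the drawing and the groups around its reacting atoms: `OC/N=[N:9]\C=[CH2:2]>>[H]/[C-:2]=C/[NH+:9]=N\CO`. The steps of one class all share one pattern of changing bonds between the same elements; in this step a hydrogen-nitrogen bond forms and a carbon-hydrogen bond breaks; the members are steps that start from one molecule, taken from two public data sets and computed anew. Of a structure only the changing bonds, and which of them have an atom in common, decide on membership; 9 non-hydrogen atoms is the largest member's size.

The reactant, `[CH2:2]=C/[N:9]=N\CO`, is an open chain with a nitrogen-nitrogen double bond in its middle. N9 is one of these two nitrogens, and it carries a vinyl group. The other nitrogen carries a hydroxymethyl group, whose oxygen ends in a hydrogen. C2 is the terminal carbon of the vinyl group, a methylene end with two hydrogens, and H2 is one of those two. A single carbon stands between C2 and N9; it bears one hydrogen and is double-bonded to C2. In the reactant, N9 bears no hydrogen, and the drawing shows no formal charge on any atom. The step moves H2 from C2 to N9: C2-H2 breaks and N9-H2 forms. New in the product, `[H]/[C-:2]=C/[NH+:9]=N\CO`, is the bond N9-H2, and N9 now bears a formal positive charge. C2 now bears one hydrogen and a formal negative charge.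

Counted from the minimum at the reactant end of the path: electronic energies, gas phase, geometries from B3LYP-D3(BJ)/def2-SVP throughout. This step's barrier reads 62.5 kcal/mol at M06-2X/def2-TZVP and 61.9 kcal/mol at ωB97M-V/def2-TZVP, a move by -0.6 kcal/mol. Over 223 steps of the class, computed alike, that change has a median of -1.2 kcal/mol; its middle eight tenths run from -2.5 kcal/mol to 0.0 kcal/mol: this step lies inside that span. Here the allowance outweighs the class's median move, -1.2 kcal/mol; for a next step computed alike expect the barrier at ωB97M-V/def2-TZVP within 1.3 kcal/mol of its barrier at M06-2X/def2-TZVP plus the class's median: eight of ten or more of the counted steps lay inside. Taken as it is, this step's barrier at M06-2X/def2-TZVP misses the one at ωB97M-V/def2-TZVP by 0.6 kcal/mol; once the median is added the distance is 0.6 kcal/mol (the sum: 61.3 kcal/mol): within the allowance. This step is itself among the 223 steps counted.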